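Cyclopropyl member: `C[C:1]#[CH:5].C1CC1[S:3][OH:9]>>C/[CH:1]=[CH:5]/[S@:3](C1CC1)=[O:9]`. Pentafluorophenyl member: `C[C:1]#[CH:5].Fc1c(F)c(F)c([S:3][OH:9])c(F)c1F>>C/[CH:1]=[CH:5]/[S@:3](c1c(F)c(F)c(F)c(F)c1F)=[O:9]`. One class holds both reactions shown: taken from left to right as drawn, either one is a syn addition of a sulfenic acid to an alkyne over five centres, giving the vinyl sulfoxide.

Same alkyne on the left of both members: C1 carries the methyl group, C5 carries the terminal hydrogen, and C1-C5 is drawn as a triple bond. Next to it stands a sulfenic acid, with S3 bonded to O9 and O9 bonded to H9. The right-hand side of each member is a single molecule, the vinyl sulfoxide.

Bond changes, identical for both members: C1-H9 forms, and C5-S3 forms. O9-H9 breaks, and on the right O9 is bonded to S3 alone. C1-C5 is drawn as a double bond on the right, with the methyl group and the former H9 on C1 and sulfur on C5. The bond between sulfur and oxygen is drawn single on the left and double on the right.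

The one group that is changed is the ring on S3. The cyclopropyl member has a three-membered carbon ring there. The pentafluorophenyl member has a benzene ring with fluorine on each of the five carbons that do not carry sulfur. In both members the ring is bonded directly to S3 through a ring carbon, on the left and on the right. That places it on an atom whose bonds change: S3 shares it with O9 on the left, and with O9 and C5 on the right.

Both reaction energies are defined alike: the difference between the separate, relaxed molecules of the two sides, with the left-hand side subtracted; gas phase and electronic energy are common to the four reaction energies; reactants and products keep the structures optimised at B3LYP-D3(BJ)/def2-SVP, at whichever level their energy is computed; two reaction energies within 1.0 kcal/mol of each other are too close to call; otherwise the more negative one is named as the lower. At M06-2X/def2-TZVP the cyclopropyl member shows a reaction energy of -26.8 kcal/mol, the pentafluorophenyl member one of -21.1 kcal/mol; the difference comes to 5.7 kcal/mol, and the lower value belongs to the cyclopropyl member. At ωB97M-V/def2-TZVP, -29.3 kcal/mol is computed as the reaction energy of the cyclopropyl member, -24.6 kcal/mol as that of the pentafluorophenyl member; the cyclopropyl member's reaction energy is the lower of the two, by 4.7 kcal/mol. Subtracting the cyclopropyl member's reaction energy from the pentafluorophenyl member's gives the energy of a formal exchange: the pentafluorophenyl member's reaction forwards, the cyclopropyl member's backwards. The step from M06-2X/def2-TZVP to ωB97M-V/def2-TZVP changes the reaction energy of the cyclopropyl member by -2.5 kcal/mol and that of the pentafluorophenyl member by -3.5 kcal/mol; that takes the difference from +5.7 kcal/mol to +4.7 kcal/mol: a change of 1.0 kcal/mol. Within the class (279 counted pairs from 200 reactions), 0.2 kcal/mol is the median size of a difference's change, 2.9 kcal/mol that of a reaction energy's shift; in eight pairs out of ten the change is 0.7 kcal/mol or less; a lower member is named at M06-2X/def2-TZVP in 184 pairs; at ωB97M-V/def2-TZVP that member stays lower in 170, gives way in none, and the call is too close in 14; the pairs counted for the class include this pair. On a further pair from this class, take the difference as it stands at M06-2X/def2-TZVP and use that value at ωB97M-V/def2-TZVP: eight pairs out of ten stay within 0.7 kcal/mol; the lower member stays the lower in 170 of 184 pairs that can be ranked; for a single reaction energy the median shift is 2.9 kcal/mol: at least twice a difference's 0.2 kcal/mol; the 0.7 kcal/mol reflects how the differences scatter, not how accurate either level is. For this pair the rule is off by 1.0 kcal/mol, a miss outside the 0.7 kcal/mol that covers eight pairs in ten; the ranking is the same both times: the cyclopropyl member lies lower at M06-2X/def2-TZVP and at ωB97M-V/def2-TZVP.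

How often such an estimate holds was counted on some computed cases of the class; for further cases it may hold less often.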